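`[N-:9]=[N+:7]=[O:2].CC(C)(C)[CH:4]=[CH2:3]>>CC(C)(C)[C@H:4]1[O:2][N:7]=[N:9][CH2:3]1`

`[N-:9]=[N+:7]=[O:2].COC(=O)O[CH:4]=[CH2:3]>>COC(=O)O[C@@H:4]1[O:2][N:7]=[N:9][CH2:3]1`

Read from left to right, both reactions drawn here are of one class: each is a 1,3-dipolar cycloaddition of nitrous oxide to an alkene.

Same in both: nitrous oxide is the three-atom chain N9-N7-O2, with the formal negative charge on N9 and the formal positive charge on N7, and the alkene has a terminal methylene carbon, C3, double-bonded to C4, which carries one hydrogen and the varied group. Two bonds form, O2-C4 and N9-C3, and none is drawn as breaking. C4-C3 drops to a single bond, and O2-N7 drops to a single bond. N9-N7 is drawn double on both sides. The varied group stands directly on C4, an atom that takes up a new bond, to O2. In the tert-butyl member C4 is attached to a quaternary carbon bearing three methyl groups. In the methoxycarbonyloxy member C4 is attached to an oxygen atom, and that oxygen is bonded to a carbonyl carbon with a methoxy group: the alkene is methyl vinyl carbonate. Each product is a five-membered ring of O2, N7, N9, C3 and C4, with a double bond between N7 and N9 and a methylene at C3. The group stays on C4, which is now bonded to the ring oxygen O2 and to C3.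

Both members' barriers are counted from the separated molecules; one set of geometries, from the gas phase, serves both media; a gap is called only where it is larger than 1.0 kcal/mol; all barriers here are electronic energies from one level, B3LYP-D3(BJ)/def2-SVP.

The barriers in the gas phase are 21.6 kcal/mol for the tert-butyl member and 22.9 kcal/mol for the methoxycarbonyloxy member: the tert-butyl member has the lower barrier, by 1.3 kcal/mol.

In a conductor-like polarizable continuum model of acetonitrile the barrier is 21.6 kcal/mol for the tert-butyl member and 22.9 kcal/mol for the methoxycarbonyloxy member: the two lie 1.3 kcal/mol apart, and the tert-butyl member has the lower barrier.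

Between the gas phase and the conductor-like model of acetonitrile the two barriers move by 0.0 kcal/mol (the tert-butyl member) and 0.0 kcal/mol (the methoxycarbonyloxy member); the gap, the methoxycarbonyloxy member's barrier less the tert-butyl member's, stays at +1.3 kcal/mol: unchanged to the tenth.

Among 245 counted pairs that 216 reactions of the class form, a single barrier moves by a median of 0.4 kcal/mol, the gap of a pair by a median of 0.5 kcal/mol, signs left aside; eight of ten gaps stay within 1.0 kcal/mol; of the 136 pairs whose gap is called in the gas phase, the order in the conductor-like model of acetonitrile is the same in 122, the reverse in none and too close to call in 14; this pair is among those counted.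

As for a further pair of this class, the gap in the gas phase stands for the gap in the conductor-like model of acetonitrile, give or take 1.0 kcal/mol in eight cases of ten; the barriers themselves move no further in this class: 0.4 kcal/mol in the median against 0.5 kcal/mol; these numbers are on the change of medium alone, not on how true the continuum model is.

Worked on this pair: a move of 0.0 kcal/mol, within the allowance of 1.0 kcal/mol; the tert-butyl member has the lower barrier in the gas phase and in the conductor-like model of acetonitrile alike: the order holds.

How often such an estimate holds was counted on some computed cases of the class; for further cases it may hold less often.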